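`O=[c:2]1[o:6][c:8](-c2ccc(F)o2)[n:9][s:4]1`

What becomes of C8-O6 and S4-C2, and which bonds have to be made, in this reaction: `O=[c:2]1[o:6][c:8](-c2ccc(F)o2)[n:9][s:4]1>>O=[C:2]=[O:6].Fc1ccc([C:8]#[N+:9][S-:4])o1`? The step drawn here, read from left to right, is a loss of carbon dioxide from a 1,3,4-oxathiazol-2-one to a nitrile sulfide.

What is the molecule on the left? The reactant `O=[c:2]1[o:6][c:8](-c2ccc(F)o2)[n:9][s:4]1` is a five-membered ring of two carbons, one oxygen, one nitrogen and one sulfur. C2 stands between O6 and S4 and carries a further oxygen outside the ring. C8 stands between O6 and N9, and N9 and S4 are neighbours.

What sits on C8? A furan ring, bonded through one of the two carbons next to its oxygen. The other carbon next to that oxygen bears fluorine.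

What stands on the right? There are two molecules. Carbon dioxide, `O=[C:2]=[O:6]`, consists of C2, O6 and the oxygen that C2 carried outside the ring. The nitrile sulfide `Fc1ccc([C:8]#[N+:9][S-:4])o1` is the chain C8, N9, S4, with the fluorinated furan ring on C8, a positive formal charge on N9 and a negative formal charge on S4.

Which bonds are gone, and which are new? Two bonds break, C8-O6 and S4-C2, and no pair of atoms that is unbonded on the left is bonded on the right. C2-O6 rises to a double bond. C8-N9 stands as a triple bond on the product side.

Reaction energies are differences between the separate, relaxed molecules of the two sides; the energies are electronic, in the gas phase; both levels are run on one set of geometries, from B3LYP-D3(BJ)/def2-SVP. For this step the calculation gives a reaction energy of 17.5 kcal/mol at M06-2X/def2-TZVP and of 22.1 kcal/mol at ωB97M-V/def2-TZVP, a shift of +4.6 kcal/mol. Within the class, over 261 counted steps, the same change of level shifts the reaction energy by +4.7 kcal/mol in the median, by +4.4 kcal/mol to +5.0 kcal/mol in eight of ten; this step is among those counted and lies inside that span. With a further step of this class in hand, the class's rule gives its reaction energy at ωB97M-V/def2-TZVP as the one at M06-2X/def2-TZVP plus 4.7 kcal/mol, give or take 0.3 kcal/mol (how far the span above reaches from its median); the margin is on the shift between the two levels alone, not on how accurate either level is. For this step the rule yields 17.5 kcal/mol plus 4.7 kcal/mol, that is 22.2 kcal/mol; the calculation at ωB97M-V/def2-TZVP has 22.1 kcal/mol, 0.1 kcal/mol away, inside the margin.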